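The dimethylcarbamoyl member: `CN(C)[C:8](=O)[CH-:9][N+:1](C)(C)[CH2:3][CH:6]=[CH2:7]>>CN(C)[C:8](=O)[C@H:9]([CH2:7][CH:6]=[CH2:3])[N:1](C)C`. The ethoxycarbonyl member: `CCO[C:8](=O)[CH-:9][N+:1](C)(C)[CH2:3][CH:6]=[CH2:7]>>CCO[C:8](=O)[C@H:9]([CH2:7][CH:6]=[CH2:3])[N:1](C)C`.

Taken from left to right as drawn, each of the two reactions is a [2,3]-sigmatropic rearrangement of an allylic sulfonium or ammonium ylide.

Both reactions share one reacting framework. On each left-hand side stands an ammonium ylide: the positively charged nitrogen N1 carries two methyl groups, the negatively charged carbon C9 and an allyl chain attached through C3, which runs on to C6 and ends at the methylene carbon C7. Each right-hand side is a neutral tertiary amine, with the formal charges on N1 and C9 gone. There, C9 is a stereocentre bonded to N1, C8, C7 and one hydrogen, and the chain ends in a terminal alkene at C3. The right-hand side has the new bond C7-C9, and C3-N1 is lost. C6-C3 rises to a double bond, and C7-C6 drops to a single bond. These changes are the same in both reactions. The one group that is changed is the substituent on C9. On each side it sits on C9, an atom whose bonds change, and is attached through its carbonyl carbon C8. C8 bears a dimethylamino group in the dimethylcarbamoyl member and an ethoxy group in the ethoxycarbonyl member.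

For both members the reaction energy is taken between the reactant and the product, each at its lowest located minimum, right-hand side less left-hand side; at neither level is a structure relaxed again: reactants and products stand as optimised at B3LYP-D3(BJ)/def2-SVP; lower means further towards the negative; at 1.0 kcal/mol or less apart, two reaction energies are too close to call; the reaction energies compared are electronic ones, for the gas phase.

The reaction energies at B3LYP/def2-SVP are -41.0 kcal/mol (the dimethylcarbamoyl member) and -38.4 kcal/mol (the ethoxycarbonyl member): a difference of 2.6 kcal/mol, and the dimethylcarbamoyl member lies lower.

The dimethylcarbamoyl member's reaction energy at B3LYP-D3(BJ)/def2-SVP amounts to -40.1 kcal/mol, the ethoxycarbonyl member's to -37.3 kcal/mol, so that the dimethylcarbamoyl member lies 2.8 kcal/mol lower.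

The difference, the ethoxycarbonyl member's reaction energy less the dimethylcarbamoyl member's, is what a formal exchange would cost or give: the ethoxycarbonyl member's reaction forwards together with the dimethylcarbamoyl member's backwards.

Putting B3LYP-D3(BJ)/def2-SVP in place of B3LYP/def2-SVP shifts the dimethylcarbamoyl member's reaction energy by +0.9 kcal/mol and the ethoxycarbonyl member's by +1.1 kcal/mol; that takes the difference from +2.6 kcal/mol to +2.8 kcal/mol: a change of 0.2 kcal/mol.

Within the class (32 counted pairs from 41 reactions), signs aside, the median is 1.1 kcal/mol for a reaction energy's shift and 0.7 kcal/mol for a difference's change, and 1.2 kcal/mol bounds the change in eight pairs out of ten; 16 pairs can be ranked at B3LYP/def2-SVP, and at B3LYP-D3(BJ)/def2-SVP the ranking is unchanged in 10, reversed in none and lost, as too close, in 6; the pairs counted for the class include this pair.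

Given a further pair from this class, no correction is applied: the difference at B3LYP/def2-SVP is taken over at B3LYP-D3(BJ)/def2-SVP, and eight times out of ten that misses by 1.2 kcal/mol or less; the lower member stays the lower in 10 of 16 pairs that can be ranked; single reaction energies are shifted more, but less than twice as much: 1.1 kcal/mol against 0.7 kcal/mol in the median; whether either level is right in itself, these counts do not say.

For this pair the rule is off by 0.2 kcal/mol, a miss within the 1.2 kcal/mol that covers eight pairs in ten; the dimethylcarbamoyl member stays the lower member, at B3LYP/def2-SVP and at B3LYP-D3(BJ)/def2-SVP.

How often such an estimate holds was counted on some computed cases of the class; for further cases it may hold less often.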